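What sits on the reacting atoms? The step as drawn is `C[Se@:9](=[O:6])[CH2:3][CH2:4]c1c(F)c(F)c(F)c(F)c1F>>C[Se:9][OH:6].Fc1c(F)c(F)c([CH:4]=[CH2:3])c(F)c1F`. Se9 carries a methyl group, O6 and C3. C3 is a methylene carbon joined to C4. C4 carries H4, one further hydrogen and a six-membered carbon ring bearing five fluorine atoms. On the right, the former H4 stands on O6, and O6 and the methyl group stand on Se9, while C3 and C4 belong to a second molecule that keeps the fluorinated ring on C4.

What has to change? H4-O6 forms, H4-C4 breaks and C3-Se9 breaks. C4-C3 rises to a double bond and Se9-O6 drops to a single bond.

The step drawn here, read from left to right, is a selenoxide syn elimination.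

Where do the structures come from? The saddle point and the minima on both sides were optimised at B3LYP-D3(BJ)/def2-SVP in the gas phase, and at the saddle point the reacting atoms H4, O6, Se9, C3 and C4 form a ring of five atoms. Every other level here is a single point on those structures.

The setting, unless another is named: electronic energy, B3LYP-D3(BJ)/def2-SVP, the gas phase, with a barrier measured from the reactant at its lowest located minimum.

How high is the barrier, and what separates the two sides of the step? And how far do those numbers differ from level to level?

The step has a barrier that comes to 14.6 kcal/mol above the reactant at its lowest located minimum, in electronic energy at B3LYP-D3(BJ)/def2-SVP in the gas phase. Overall there is a reaction energy that comes to 0.6 kcal/mol between the separate, relaxed molecules of the two sides, in electronic energy at B3LYP-D3(BJ)/def2-SVP in the gas phase.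

What stands in their place when only the basis set is exchanged? Single points on the optimised structures give a barrier that comes to 17.3 kcal/mol above the reactant at its lowest located minimum, in electronic energy at B3LYP-D3(BJ)/6-31G(d)//B3LYP-D3(BJ)/def2-SVP in the gas phase. Beside it stands a reaction energy that comes to 3.5 kcal/mol between the separate, relaxed molecules of the two sides, in electronic energy at B3LYP-D3(BJ)/6-31G(d)//B3LYP-D3(BJ)/def2-SVP in the gas phase. In electronic energy in the gas phase, the change from B3LYP-D3(BJ)/def2-SVP to B3LYP-D3(BJ)/6-31G(d)//B3LYP-D3(BJ)/def2-SVP raises the barrier, counted from the reactant at its lowest located minimum, by 2.7 kcal/mol.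

What if the dispersion term is left off, on that same basis set? The step now has a barrier that comes to 17.9 kcal/mol above the reactant at its lowest located minimum, in electronic energy at B3LYP/6-31G(d)//B3LYP-D3(BJ)/def2-SVP in the gas phase. Overall there is a reaction energy that comes to -2.7 kcal/mol between the separate, relaxed molecules of the two sides, in electronic energy at B3LYP/6-31G(d)//B3LYP-D3(BJ)/def2-SVP in the gas phase. In electronic energy in the gas phase, the change from B3LYP-D3(BJ)/def2-SVP to B3LYP/6-31G(d)//B3LYP-D3(BJ)/def2-SVP raises the barrier, counted from the reactant at its lowest located minimum, by 3.3 kcal/mol.

One functional remains, on that basis set. What does it report? Here the step has a barrier that comes to 18.9 kcal/mol above the reactant at its lowest located minimum, in electronic energy at M06-2X/6-31G(d)//B3LYP-D3(BJ)/def2-SVP in the gas phase. Beside it stands a reaction energy that comes to 0.7 kcal/mol between the separate, relaxed molecules of the two sides, in electronic energy at M06-2X/6-31G(d)//B3LYP-D3(BJ)/def2-SVP in the gas phase. In electronic energy in the gas phase, the change from B3LYP-D3(BJ)/def2-SVP to M06-2X/6-31G(d)//B3LYP-D3(BJ)/def2-SVP raises the barrier, counted from the reactant at its lowest located minimum, by 4.3 kcal/mol.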